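`O=C(C(F)(F)F)[C:8]1=[CH:2][C@H:9]2O[C@@H:7]1[CH:6]=[CH:4]2`

A trifluoroacetyl group, a ketone carbonyl carrying a trifluoromethyl group, stands on C8, an alkene carbon of the bicyclic reactant, and C8 is bonded to the bridgehead carbon C7: `O=C(C(F)(F)F)[C:8]1=[CH:2][C@H:9]2O[C@@H:7]1[CH:6]=[CH:4]2>>O=C(C(F)(F)F)[c:8]1[cH:2][cH:9]o[cH:7]1.[CH:4]#[CH:6]`. As drawn, from left to right, this step is a retro-Diels-Alder loss of an alkyne from a 7-oxanorbornadiene to a furan. The reactant holds two five-membered rings that share the oxygen bridge, and a six-membered carbon ring. The bridgeheads C7 and C9 each bear one hydrogen and the bridging oxygen. Two carbon bridges also join them. One runs from C7 through C8 and C2 to C9; it holds the double bond C2-C8 and carries the trifluoroacetyl group on C8 and a hydrogen on C2. The other runs from C7 through C6 and C4 to C9; it holds the double bond C6-C4, with one hydrogen on each of these carbons and no other substituent. The two bonds that break are C9-C4 and C7-C6, the single bonds that tie this unsubstituted bridge to the bridgeheads. The carbon-oxygen bonds at C7 and C9 stay in place, as does the bond from C8 to the carbonyl carbon. C9-C2 rises to a double bond, C8-C7 rises to a double bond, and C2-C8 drops to a single bond. C6-C4 rises to a triple bond. New on the right is the furan ring of `O=C([c:8]1[cH:2][cH:9]o[cH:7]1)C(F)(F)F`, in which C7 bears the oxygen, C8 and its hydrogen, and C9 bears the oxygen, C2 and its hydrogen, with the trifluoroacetyl group on C8; beside it stands ethyne, `[CH:4]#[CH:6]`, from C6 and C4. Barriers from the reactant at its lowest located minimum, in electronic energy, in the gas phase, on geometries optimised at B3LYP-D3(BJ)/def2-SVP. 36.0 kcal/mol at B3LYP-D3(BJ)/def2-SVP, 34.4 kcal/mol at B3LYP-D3(BJ)/def2-TZVP: this step's barrier moves by -1.6 kcal/mol between the two. The 153 steps of its class computed alike show -1.6 kcal/mol in the median for that change, eight of ten between -2.4 kcal/mol and -1.2 kcal/mol: this step lies inside that span. The barrier at B3LYP-D3(BJ)/def2-SVP with the class's median added came within 0.8 kcal/mol of the barrier at B3LYP-D3(BJ)/def2-TZVP in eight of ten or more of these steps: allow for as much on a next step of the class. For this step the sum is 34.4 kcal/mol and the barrier at B3LYP-D3(BJ)/def2-TZVP 34.4 kcal/mol: 0.0 kcal/mol apart, within the allowance.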